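`C[C:1]#[N+:5][CH2-:8].COC(=O)C[C:3](C)=[CH2:9]`

A methyl group sits on C1 and two hydrogens sit on C8; C3 carries a methyl group and a methylene arm that ends in a methyl ester, and C9 is a terminal methylene: `C[C:1]#[N+:5][CH2-:8].COC(=O)C[C:3](C)=[CH2:9]>>COC(=O)C[C@@:3]1(C)[CH2:8][N:5]=[C:1](C)[CH2:9]1`.

The step drawn here, read from left to right, is a 1,3-dipolar cycloaddition of a nitrile ylide to an alkene.

What is each molecule? In `[CH2-:8][N+:5]#[C:1]C` the chain runs from C1 through N5 to C8, with a triple bond between C1 and N5, a formal positive charge on N5 and a formal negative charge on C8. The other molecule, `[CH2:9]=[C:3](C)CC(=O)OC`, is a methyl ester whose carbon chain holds the double bond C9-C3.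

Which bonds change? C1-C9 forms, C8-C3 forms, and C9-C3 drops to a single bond. In the product, N5 is drawn with a double bond to C1, and the formal charges are gone.

What does the product look like? The structure `COC(=O)C[C@@:3]1(C)[CH2:8][N:5]=[C:1](C)[CH2:9]1` holds a five-membered ring with one nitrogen in it. C3 has four carbon neighbours: the methyl group, the ester arm, C8 and C9. Its configuration is drawn as one defined arrangement.

A barrier is counted from the separated molecules; nothing was optimised in a solvent model: the gas-phase geometries are kept, and the energy in such a model is computed on them as they are; the barriers told here are electronic energies, all at B3LYP-D3(BJ)/def2-SVP.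

The barrier of this step is 5.1 kcal/mol in the gas phase, 6.2 kcal/mol in a conductor-like polarizable continuum model of acetonitrile; that makes a shift of +1.1 kcal/mol.

Across the 166 steps counted in this class, eight of ten shifts lie from +0.8 kcal/mol to +2.7 kcal/mol, around a median of +1.8 kcal/mol; this step is one of the counted; it lies within that span.

For a further step that belongs to this class, add 1.8 kcal/mol to its barrier in the gas phase to estimate the one in the conductor-like model of acetonitrile; the margin that goes with the estimate is 1.0 kcal/mol, the farthest that the span runs from its median; the margin speaks of the shift alone and leaves open whether the continuum model is right; with 1.0 kcal/mol of margin on 1.8 kcal/mol, eight cases of ten share the sign of the shift, while its size runs from +0.8 kcal/mol to +2.7 kcal/mol.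

This step's barrier by the rule is 5.1 kcal/mol plus 1.8 kcal/mol, which is 6.9 kcal/mol; the calculation in the conductor-like model of acetonitrile gives 6.2 kcal/mol, so that 0.7 kcal/mol lies between the two, inside the margin; with nothing added the gap would be 1.1 kcal/mol.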